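Let us put `Oc1ccc([C:3](=[CH2:8])/[CH:4]=[CH:9]\[CH3:5])cc1>>Oc1ccc(/[C:3]([CH3:8])=[CH:4]/[CH:9]=[CH2:5])cc1` on the board and begin where the forecaster began. The forecaster pictured a thermal shift of one hydrogen along a five-carbon chain. It reasoned that H5 would leave the methyl carbon C5 and cross to the terminal methylene carbon C8. The forecaster pictured the moving hydrogen as shared about equally between the two ends of the chain at the top of the path. It reasoned that the carbon-carbon bonds of the chain would move from alternating single and double toward a delocalised pattern.

On the aryl group, the forecaster judged it a spectator, and it reasoned that the ring would be conjugated with a double bond on both sides of the step. It thought that the ring might still help C3 carry delocalised character, which should take the barrier a little below that of an unsubstituted chain. The forecaster assumed that the lowest minimum of the reactant would be a stretched form, so that part of the climb should be the cost of turning into the compact form. The product was expected to be somewhat the more stable side, and the forecaster concluded that the transition state would therefore be central. For the two partial bonds to hydrogen, the forecaster expected almost equal lengths, with the breaking one slightly the longer.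

Now we read the drawing ourselves, going from `[CH2:8]=[C:3](/[CH:4]=[CH:9]\[CH3:5])c1ccc(O)cc1` to `[CH2:5]=[CH:9]/[CH:4]=[C:3](\[CH3:8])c1ccc(O)cc1`. H5-C5 breaks and H5-C8 forms. C5-C9 rises to a double bond, C9-C4 drops to a single bond, C4-C3 rises to a double bond, and C3-C8 drops to a single bond. The hydroxyphenyl group stays on C3 throughout.

What does the optimised saddle point look like? We take the hydrogen's two contacts in turn. On the side of the methylene carbon the calculation finds an H5-C8 distance of 1.43 Å at the transition state. On that length, the forecast of 1.40 Å for H5-C8 is 0.03 Å shorter than the calculated value and counts as a hit. On the side of the methyl carbon we have an H5-C5 distance of 1.43 Å. The forecast of 1.43 Å for H5-C5 is exactly the calculated value and counts as a hit. The motion over the top carries a single imaginary frequency of 1614i cm-1, and within that mode H5-C8 makes up 51% of the stretching of the two forming and breaking bonds in the imaginary mode.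

How far has each bond come? A word on conventions before we go on: charges are IAO charges and bond orders are Wiberg bond orders in the IAO basis, at B3LYP-D3(BJ)/def2-SVP. Around the hydrogen the saddle point shows H5-C8 with a bond order of 0.46 at the transition state and H5-C5 with a bond order of 0.46. Along the carbon chain we read C5-C9 with a bond order of 1.37, C9-C4 with a bond order of 1.49 and C4-C3 with a bond order of 1.37. The remaining link of the chain is C3-C8 with a bond order of 1.34. In terms of progress, H5-C8 has covered 49% of the way to its product bond order, and H5-C5 has covered 52% of the way to its product bond order. As for where the saddle point lies along the way, the blind forecast that the transition state would be central holds: this is a central transition state.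

That leaves the energies, and we fix our convention for them: unless something else is named, an energy here is an electronic energy at PBE0-D3(BJ)/def2-SVP on geometries from B3LYP-D3(BJ)/def2-SVP in the gas phase, and a barrier is counted from the reactant at its lowest located minimum. Between the two sides the computed balance is a -3.2 kcal/mol reaction energy in electronic energy between the separate, relaxed molecules of the two sides at PBE0-D3(BJ)/def2-SVP//B3LYP-D3(BJ)/def2-SVP in the gas phase. Does the surrounding medium matter to the climb? For the polar case, going from the gas phase to the SMD (solvation model based on density) continuum model of acetonitrile at B3LYP-D3(BJ)/def2-SVP, in electronic energy, moves the barrier, counted from the reactant at its lowest located minimum, by 0.8 kcal/mol, which counts as about the same. And how high is the climb itself? Across the methods we have, on the geometries optimised at B3LYP-D3(BJ)/def2-SVP, the saddle point's and those of the minima on both sides, the barrier in electronic energy above the reactant at its lowest located minimum in the gas phase comes to 32.1 kcal/mol at B3LYP-D3(BJ)/def2-SVP, 35.6 kcal/mol at M06-2X/6-31G(d), 31.1 kcal/mol at PBE0-D3(BJ)/def2-TZVP, 36.3 kcal/mol at ωB97M-V/def2-TZVP and 30.3 kcal/mol at PBE0-D3(BJ)/def2-SVP. For the height, the blind forecast of 34.0 kcal/mol for the barrier in electronic energy above the reactant at its lowest located minimum at PBE0-D3(BJ)/def2-SVP//B3LYP-D3(BJ)/def2-SVP in the gas phase lies 3.7 kcal/mol over the calculated value.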